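Two bonds have to be made and none has to be broken outright in `C[N-:7][N+:3]#[C:8]C(F)(F)F.O=[N+]([O-])[CH:6]=[CH2:5]>>C[N:7]1[N:3]=[C:8](C(F)(F)F)[C@H:6]([N+](=O)[O-])[CH2:5]1`: C8-C6 and N7-C5 form. In the same step C8-N3 drops to a double bond from the triple bond of the reactant, and C6-C5 drops to a single bond. N7-N3 is drawn as a single bond on both sides of the arrow. One reactant, `C[N-:7][N+:3]#[C:8]C(F)(F)F`, offers the three atoms N7, N3 and C8 in a row: N7 carries a methyl group and a formal negative charge, N3 carries a formal positive charge and no substituent, and C8 carries the trifluoromethyl group. The other reactant, `[CH2:5]=[CH:6][N+](=O)[O-]`, offers the two carbons C6 and C5: C6 bears the nitro group and a hydrogen, and C5 is the methylene end. Which end of the alkene meets which end of the row? The product `C[N:7]1[CH2:5][C@@H:6]([N+](=O)[O-])[C:8](C(F)(F)F)=[N:3]1` gives the answer as drawn: C8 is joined to C6, and N7 is joined to C5. Going round its ring of five atoms one meets N7, N3, C8, C6 and C5, and C5 closes back onto N7. The trifluoromethyl and nitro groups therefore stand on neighbouring ring atoms, and the methyl group stands on the nitrogen bonded to the ring methylene. C8 now has three neighbours, and so has N7, whereas N3 keeps two. C6 is a stereocentre in the product, and outside the nitro group the drawn product carries no formal charges. At the transition state the reacting atoms form a ring of five atoms. What remains is the height of that one saddle point.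

No structure was relaxed in a solvent: each number there rests on single points at the gas-phase geometries and is set against the gas phase; energies are electronic, at B3LYP-D3(BJ)/def2-SVP, the barrier counted from the complex of the two partners; 0.5 kcal/mol or less counts as about the same. For this ring closure the calculation finds a barrier of 5.5 kcal/mol in the gas phase. In the conductor-like model acetonitrile lowers the barrier by 0.4 kcal/mol and toluene lowers it by 0.2 kcal/mol: both count as about the same as in the gas phase. In SMD acetonitrile lowers the barrier by 0.3 kcal/mol and toluene lowers it by 0.1 kcal/mol: both count as about the same as in the gas phase. Which of the two continuum models is used, the conductor-like one or SMD, moves the barrier by no more than 0.5 kcal/mol for either solvent. By charge is meant the IAO charge. The labelled atoms are N7, N3, C8, C6 and C5, the atoms of the product's ring, and at them C8-C6 and N7-C5 form, C8-N3 drops to a double bond and C6-C5 drops to a single bond. At the transition state the labelled atoms bear 0.13 e less charge, signs aside, than at the reactant end of the path. Take 100 steps computed alike whose labelled atoms bear over 0.10 e less charge, signs aside, at the transition state: acetonitrile in the conductor-like model lowers the barrier in 31 of them, leaves it about the same in 36 and raises it in 33; this step is among the 36 with about the same barrier; in SMD acetonitrile leaves this step's barrier about the same.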